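Take the reaction as drawn and look at which groups flank the reacting atoms: `C[C:2](=[CH2:5])[CH-:8][N+:4](c1cccc(C#N)c1)=[CH2:3]>>C[C:2]1=[CH:8][N:4](c2cccc(C#N)c2)[CH2:3][CH2:5]1`. As drawn, from left to right, this step is a 1,5-electrocyclisation of a C-vinyl azomethine ylide. What does the reactant carry? C3 is a methylene end, double-bonded to N4. N4 bears the formal positive charge and a phenyl ring with a cyano group meta to that nitrogen. C8 bears one hydrogen and the formal negative charge, and it links N4 to C2. C2 bears a methyl group and a double bond to C5, the other methylene end. Which bond has to form? You join the two methylene ends: C3-C5 is the new bond. What happens to the bonds next to it? N4-C3 drops to a single bond, C2-C5 drops to a single bond, and C8-C2 rises to a double bond. And the product? In `C[C:2]1=[CH:8][N:4](c2cccc(C#N)c2)[CH2:3][CH2:5]1`, N4 and C8 are neutral, and a new five-membered ring holds C2, C8, N4, C3 and C5. The geometries come from B3LYP-D3(BJ)/def2-SVP; the barriers, electronic energies in the gas phase, count from the reactant at its lowest located minimum. 8.3 kcal/mol at B3LYP/def2-SVP, 7.7 kcal/mol at B3LYP-D3(BJ)/def2-SVP: this step's barrier moves by -0.6 kcal/mol between the two. Of its class 102 steps are computed alike: for them that move has a median of -0.5 kcal/mol, and eight of ten lie between -1.0 kcal/mol and +0.1 kcal/mol: this step lies inside that span. A small median move, -0.5 kcal/mol: the allowance is what to mind; for a next step of this class computed alike, add the class's median to its barrier at B3LYP/def2-SVP and allow 0.6 kcal/mol either way for the barrier at B3LYP-D3(BJ)/def2-SVP: eight of ten or more of the counted steps lay inside. With nothing added this step's barriers at B3LYP/def2-SVP and at B3LYP-D3(BJ)/def2-SVP lie 0.6 kcal/mol apart; with the median added the sum reads 7.8 kcal/mol and misses by 0.1 kcal/mol: within the allowance. This step is one of the 102 steps counted.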